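Let us begin with what we have on the board: `C=C/[CH:6]=[N+:1](/C)[CH2-:7].FC(F)(F)[CH:8]=[CH2:2]>>C=C[C@H:6]1[N:1](C)[CH2:7][C@H:8](C(F)(F)F)[CH2:2]1`. In the dipole `C=C/[CH:6]=[N+:1](\[CH2-:7])C`, C6 carries a vinyl group, N1 carries a methyl group and C7 is a bare methylene end. In the alkene `[CH2:2]=[CH:8]C(F)(F)F`, C2 is a bare methylene end and C8 carries the trifluoromethyl group. In `[CH2:2]=[CH:8]C(N)=O` the same C8 carries the carbamoyl group, and that is the one change we are making. It sits directly on a reacting atom. Two bonds form, C6-C2 and C7-C8, and the product has a five-membered ring containing N1.

What should that change do to the barrier? Working from these structures alone, the forecaster reasoned that the carbamoyl group would pull electron density out of the alkene by conjugation and strongly lower its acceptor orbital. The trifluoromethyl group was thought to withdraw only inductively through a saturated carbon, so the forecaster expected a much smaller drop in that orbital. The forecaster concluded that the carbamoyl member would have the lower barrier. It reasoned that the gap would be the usual spread between a conjugated carbonyl acceptor and a purely inductive one.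

For the energies we use one convention: unless something else is named, an energy here is an electronic energy at ωB97M-V/def2-TZVP on geometries from B3LYP-D3(BJ)/def2-SVP in the gas phase and a barrier is counted from the separated molecules. On the ordering of the two members, the blind forecast that the carbamoyl member would have the lower barrier holds: the barrier in electronic energy above the separated molecules at ωB97M-V/def2-TZVP//B3LYP-D3(BJ)/def2-SVP in the gas phase for the trifluoromethyl member, -4.3 kcal/mol, is higher than that for the carbamoyl member, -6.9 kcal/mol. The blind forecast of 4.0 kcal/mol for the gap by which the carbamoyl member would lie below the other, both barriers taken in electronic energy above the separated molecules at ωB97M-V/def2-TZVP//B3LYP-D3(BJ)/def2-SVP in the gas phase, came out 1.4 kcal/mol too large, which counts as a hit. Going from the trifluoromethyl group to the carbamoyl group on C8, the barrier in electronic energy above the separated molecules at ωB97M-V/def2-TZVP//B3LYP-D3(BJ)/def2-SVP in the gas phase of the carbamoyl member lies 2.6 kcal/mol below that of the trifluoromethyl member. For comparison, the barrier in electronic energy above the separated molecules at B3LYP-D3(BJ)/def2-SVP in the gas phase for the carbamoyl member, -9.6 kcal/mol, is lower than that for the trifluoromethyl member, -7.5 kcal/mol.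

Now we look at the two transition states. Both are endo, with the reacting atoms forming a ring of five atoms, and in the carbamoyl member the carbonyl group is s-cis to the reacting C2-C8 double bond. For what comes next, the bond orders are of Wiberg's kind, in the IAO basis and the charges are IAO charges, at B3LYP-D3(BJ)/def2-SVP. We note straight away that the transition state is early in both members.

The group stands on C8. Our next question is the bond that closes there, C7-C8. We find that C7-C8 at the transition state of the carbamoyl member, 2.48 Å, is longer than that bond at the transition state of the trifluoromethyl member, 2.43 Å. Across the ring sits the other forming bond, and here C6-C2 at the transition state of the trifluoromethyl member, 2.48 Å, is longer than that bond at the transition state of the carbamoyl member, 2.34 Å. Within the trifluoromethyl member, C7-C8 at the transition state of the trifluoromethyl member, 2.43 Å, is shorter than C6-C2, 2.48 Å, and at the transition state of the trifluoromethyl member, C7-C8 and C6-C2 are about equally far along. Within the carbamoyl member, C7-C8 at the transition state of the carbamoyl member, 2.48 Å, is longer than C6-C2, 2.34 Å.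

Let us turn to the charges on the reacting carbons. At the methylene end of the alkene, the charge on C2 at the transition state of the trifluoromethyl member, -0.30 e, is more negative than that at the transition state of the carbamoyl member, -0.27 e. For the remaining three, the two members are about the same in the charge on C6, the charge on C7 and the charge on C8, all at the transition state. We then look at where the step ends, and the reaction energy in electronic energy between the separate, relaxed molecules of the two sides at ωB97M-V/def2-TZVP//B3LYP-D3(BJ)/def2-SVP in the gas phase for the carbamoyl member, -69.0 kcal/mol, is higher than that for the trifluoromethyl member, -73.3 kcal/mol.

Does the C6-C2 distance at the transition state go along with the barrier in this pair?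

In this pair the lower barrier in electronic energy above the separated molecules at ωB97M-V/def2-TZVP//B3LYP-D3(BJ)/def2-SVP in the gas phase goes with the shorter C6-C2 distance at the transition state.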